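Question: what happens at each bond in the step `CC(C)(C)O[C@@H:8]1[C:2](C)=[CH:9][O:3]1>>CC(C)(C)O/[CH:8]=[C:2](\C)[CH:9]=[O:3]`, and what barrier does the calculation give for it?

Answer: O3-C8 breaks, O3-C9 rises to a double bond, C2-C8 rises to a double bond, and C9-C2 drops to a single bond. No bond forms between atoms that start apart, so the step is a ring opening with a shift of double bonds.

The reactant `C[C:2]1=[CH:9][O:3][C@@H:8]1OC(C)(C)C` is a four-membered ring of one oxygen and three carbons. Reading round the ring, O3 is bonded to C8 and to C9, C8 is bonded to C2, and C2 is joined to C9 by the one double bond of the ring. C8 carries a hydrogen and the tert-butoxy group, so this carbon holds two oxygens: O3 in the ring and the ether oxygen of the substituent. C8 is also the one stereocentre of the reactant. C2 carries the methyl group, and C9 carries a hydrogen.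

Cutting O3-C8 leaves a chain that runs C8, C2, C9, O3. The product `C/[C:2]([CH:9]=[O:3])=[CH:8]\OC(C)(C)C` is that chain with its double bonds in new places: C2-C8 is the carbon-carbon double bond, and O3-C9 is the carbonyl of an aldehyde group. C9 keeps its hydrogen and is the aldehyde carbon. C8 keeps its hydrogen and the tert-butoxy group and is no longer a stereocentre. C2 keeps the methyl group, and its single bond to C9 stands between the two double bonds. As drawn, the tert-butoxy group and the methyl group lie on the same side of the C2-C8 double bond, and the aldehyde group lies on the other. The reactant has five bonding pairs among O3, C2, C8 and C9, and the product has five as well, arranged as two double bonds joined by one single bond.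

Each number in a solvent rests on single points at the gas-phase geometries, in electronic energy at B3LYP-D3(BJ)/def2-SVP, and is set against the gas phase; the barrier is counted from the minimum at the reactant end of the path; up to 0.5 kcal/mol counts as about the same.

In the calculation the ring opening has a barrier of 11.3 kcal/mol in the gas phase.

The conductor-like model lowers the barrier by 2.2 kcal/mol in acetonitrile and lowers it by 1.2 kcal/mol in toluene.

SMD lowers the barrier by 2.0 kcal/mol in acetonitrile and lowers it by 1.0 kcal/mol in toluene.

The conductor-like model and SMD lie within 0.5 kcal/mol of each other in the barrier, for each solvent.

By charge is meant the IAO charge.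

The labelled atoms are the ring oxygen O3 and the ring carbons C2, C8 and C9 of the reactant as drawn, and the bonds that change at them are O3-C8, O3-C9, C2-C8 and C9-C2.

At the transition state the labelled atoms bear 0.21 e more charge, signs aside, than at the reactant end of the path.

Of every 100 steps computed alike whose labelled atoms bear over 0.10 e more charge, signs aside, at the transition state, acetonitrile in the conductor-like model lowers the barrier in 64, leaves it about the same in 20 and raises it in 16: this step is one of the 64 with the lower barrier; in SMD acetonitrile lowers this step's barrier.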